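`C[C:6](C)([S@@+:7](c1cccc(Cl)c1)[CH2-:9])[CH3:4]`

Student: What does this sulfonium ylide turn into, and which of its bonds change?

Tutor: Look at the groups around the reacting atoms. S7 bears a formal positive charge and three groups: the chlorophenyl ring, with chlorine meta to sulfur; the methylene C9, with its formal negative charge; and a tert-butyl group bound through C6. C6 carries two methyl groups besides S7 and C4, and C4 is a third methyl carbon, one of whose hydrogens is named H4. The reaction as drawn is `C[C:6](C)([S@@+:7](c1cccc(Cl)c1)[CH2-:9])[CH3:4]>>Clc1cccc([S:7][CH3:9])c1.C[C:6](C)=[CH2:4]`. The step drawn here, read from left to right, is an alpha',beta elimination of a free sulfonium ylide over five centres, the ylide carbon taking the beta hydrogen, giving an alkene and a sulfide. On the left stands one molecule, the ylide `[CH2-:9][S@+:7](c1cccc(Cl)c1)[C:6](C)(C)[CH3:4]`, with sulfur drawn as a stereocentre. On the right stand two neutral molecules. One is the sulfide `[CH3:9][S:7]c1cccc(Cl)c1`, in which S7 holds the chlorophenyl ring and C9, and C9 has become a methyl carbon. The other is the alkene `[CH2:4]=[C:6](C)C`, isobutene, made up of C4, C6 and the two methyl groups on C6. The new bond is H4-C9: H4 passes from C4 to C9, and H4-C4 is lost. C6-S7 breaks as well. C4-C6 rises to a double bond.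

One set of geometries, optimised at B3LYP-D3(BJ)/def2-SVP, serves both levels; a reaction energy is the difference between the separate, relaxed molecules of the two sides; the energies are electronic, in the gas phase. From B3LYP-D3(BJ)/def2-SVP to B3LYP-D3(BJ)/def2-TZVP this step's reaction energy goes from -33.3 kcal/mol to -31.9 kcal/mol: a shift of +1.4 kcal/mol. In this class, with 62 steps counted, shifts run from +0.6 kcal/mol to +2.6 kcal/mol in eight cases of ten, with a median of +1.6 kcal/mol; this step is among those counted and lies inside that span. On a further step of the class, add 1.6 kcal/mol to the value at B3LYP-D3(BJ)/def2-SVP, and the result estimates that step's reaction energy at B3LYP-D3(BJ)/def2-TZVP, usually to within 1.0 kcal/mol (how far that span reaches from its median); what the margin covers is the shift's spread among the counted steps, not the error of either level; a margin of more than half the median (1.0 kcal/mol on 1.6 kcal/mol) leaves the sign of the shift settled in eight cases of ten and its size open between +0.6 kcal/mol and +2.6 kcal/mol: what carries over is which way, not how far. On this step: -33.3 kcal/mol plus 1.6 kcal/mol gives -31.7 kcal/mol; at B3LYP-D3(BJ)/def2-TZVP the calculation gives -31.9 kcal/mol, 0.2 kcal/mol away, inside the margin; taken over unchanged, the value at B3LYP-D3(BJ)/def2-SVP would lie 1.4 kcal/mol from the one at B3LYP-D3(BJ)/def2-TZVP.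

How often such an estimate holds was counted on some computed cases of the class; for further cases it may hold less often.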